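`O=C1CC[N+:9](=[CH2:8])[N-:7]1.CO[CH:6]=[CH2:1]>>CO[C@H:6]1[N:7]2C(=O)CC[N:9]2[CH2:8][CH2:1]1`

`O=C1CC[N+:9](=[CH2:8])[N-:7]1.C1CC1[CH:6]=[CH2:1]>>O=C1CC[N:9]2[CH2:8][CH2:1][C@H:6](C3CC3)[N:7]12`

The pair shown is made of two reactions of a single class: each time, from left to right as drawn, a 1,3-dipolar cycloaddition of an azomethine imine to an alkene.

One group is changed between the two drawings: C6 carries a methoxy group, bound through its oxygen, in the methoxy member and a cyclopropyl ring, bound through one ring carbon, in the cyclopropyl member. On the left-hand side of each reaction stand two molecules. One is a five-membered ring made up of a carbonyl carbon, two methylene carbons and the neighbouring nitrogens N7 and N9; N7 bears a negative formal charge and is bonded to the carbonyl carbon, and N9 bears a positive formal charge and a double bond to the outer methylene carbon C8. The other is the alkene C1-C6, with C1 as its methylene end. On the right-hand side stands one molecule, two five-membered rings that share the N7-N9 bond. Two bonds form, C8-C1 and N7-C6, and they close the new ring N7, C6, C1, C8, N9. C8-N9 drops to a single bond, C1-C6 drops to a single bond, and both formal charges are gone. The changed group sits directly on C6, an atom whose bonds change: on the left an alkene carbon, on the right the ring carbon bonded to N7 and C1.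

Lower means more negative or less positive, and a lower member is named only where the two differ by more than 1.0 kcal/mol; the reaction energies compared are electronic ones, from the single level B3LYP-D3(BJ)/def2-SVP; one definition serves both members: right-hand side less left-hand side, taken between the separate, relaxed molecules of the two sides; in the solvent model no structure is relaxed again: reactants and products stand as optimised in the gas phase.

In the gas phase the reaction energy of the methoxy member is -43.3 kcal/mol and that of the cyclopropyl member -45.5 kcal/mol: a difference of 2.2 kcal/mol, and the cyclopropyl member lies lower.

Taken in a conductor-like polarizable continuum model of toluene, the reaction energy is -39.5 kcal/mol in the methoxy member's case and -42.0 kcal/mol in the cyclopropyl member's, so that the cyclopropyl member lies 2.5 kcal/mol lower.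

The difference, the cyclopropyl member's reaction energy less the methoxy member's, is what a formal exchange would cost or give: the cyclopropyl member's reaction forwards together with the methoxy member's backwards.

On going from the gas phase to the conductor-like model of toluene the reaction energy of the methoxy member shifts by +3.8 kcal/mol, the one of the cyclopropyl member by +3.5 kcal/mol; the difference was -2.2 kcal/mol and becomes -2.5 kcal/mol: a change of 0.3 kcal/mol.

From 303 reactions of this class 288 pairs were formed and counted: a reaction energy shifts by 2.9 kcal/mol in the median, a difference by 0.4 kcal/mol (sizes only); eight in ten differences change by 0.8 kcal/mol at most; a lower member is named in the gas phase in 200 pairs; in the conductor-like model of toluene that member stays lower in 184, gives way in none, and the call is too close in 16; this pair was itself counted for the class.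

Given a further pair from this class, the difference in the gas phase serves as the estimate in the conductor-like model of toluene, to within 0.8 kcal/mol eight times out of ten; the ranking is kept in 184 of 200 ranked pairs; a difference changes by 0.4 kcal/mol in the median, a reaction energy on its own shifts by 2.9 kcal/mol: at least twice as much; the accuracy of the continuum model is not what these counts test.

Carried over unchanged, this pair's difference would be off by 0.3 kcal/mol, within the 0.8 kcal/mol allowed; and the cyclopropyl member keeps the lower reaction energy from the gas phase to the conductor-like model of toluene.

How often such an estimate holds was counted on some computed cases of the class; for further cases it may hold less often.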